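A: Here is the step as drawn: `N#CC[C:2]#[N+:8][N-:1][C:6]1=[C:4]([CH3:10])CCC1>>N#CC/[CH:2]=[N:8]/[N:1]=[C:6]1/CCC[C:4]1=[CH2:10]`. C2 carries a cyanomethyl group and has a triple bond to N8, which bears the positive charge, while N1 bears the negative charge. N1 stands on C6, a carbon of a five-membered ring. C6 has a double bond to its ring neighbour C4, and C4 carries a methyl group, C10, which holds H10.

B: And on the product side?

A: The former H10 now stands on C2. H10-C10 breaks and H10-C2 forms. C10-C4 rises to a double bond, C6-N1 rises to a double bond, C2-N8 drops to a double bond, and C4-C6 drops to a single bond.

B: As drawn, from left to right, this step is a [1,6] shift of hydrogen from a methyl group, cis to the dipole on the far carbon of the vinyl group, to the nitrile carbon of an N-vinyl nitrile imine, giving an azine. This shift is one of two rival steps of this nitrile imine, and this calculation does not show it to beat the other, ring closure to a 4H-pyrazole.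

A: The questions here concern this one saddle point. How high does it stand above the reactant, and how far does that number differ from level to level?

B: Where do the structures come from?

A: The saddle point and the minima on both sides were optimised at B3LYP-D3(BJ)/def2-SVP in gas phase, and every other level is a single point on those geometries. Unless the sentence names something else, read every energy as electronic energy at B3LYP-D3(BJ)/def2-SVP in the gas phase and every barrier as measured from the reactant at its lowest located minimum.

B: Begin with the dispersion term. What does it do here?

A: In the calculation, at B3LYP-D3(BJ)/def2-SVP, in electronic energy, the D3(BJ) dispersion term lowers the barrier, counted from the reactant at its lowest located minimum, by 2.0 kcal/mol.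

B: Next the basis set: what happens at B3LYP-D3(BJ)/def2-TZVP?

A: As computed, going from B3LYP-D3(BJ)/def2-SVP to B3LYP-D3(BJ)/def2-TZVP//B3LYP-D3(BJ)/def2-SVP, in electronic energy in the gas phase, moves the barrier, counted from the reactant at its lowest located minimum, by 0.9 kcal/mol: the two values count as about the same.

B: And with another functional, at PBE0-D3(BJ)/def2-TZVP?

A: In this calculation, going from B3LYP-D3(BJ)/def2-SVP to PBE0-D3(BJ)/def2-TZVP//B3LYP-D3(BJ)/def2-SVP, in electronic energy in the gas phase, moves the barrier, counted from the reactant at its lowest located minimum, by 0.4 kcal/mol: the two values count as about the same.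

B: Then ωB97X-D/def2-TZVP?

A: Computed on those geometries, going from B3LYP-D3(BJ)/def2-SVP to ωB97X-D/def2-TZVP//B3LYP-D3(BJ)/def2-SVP, in electronic energy in the gas phase, raises the barrier, counted from the reactant at its lowest located minimum, by 1.6 kcal/mol.

B: Those are the shifts. What are the barriers themselves?

A: As computed, keeping the structures of the saddle point and of the minima on both sides as B3LYP-D3(BJ)/def2-SVP gave them, the barrier in electronic energy above the reactant at its lowest located minimum in the gas phase is 26.7 kcal/mol at B3LYP-D3(BJ)/def2-SVP, 28.7 kcal/mol at B3LYP/def2-SVP, 27.6 kcal/mol at B3LYP-D3(BJ)/def2-TZVP, 26.3 kcal/mol at PBE0-D3(BJ)/def2-TZVP and 28.3 kcal/mol at ωB97X-D/def2-TZVP.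

B: And the two ends of the step, the reactant and the azine?

A: The calculation arrives at a reaction energy that comes to -21.2 kcal/mol between the reactant and the product, each at its lowest located minimum, in electronic energy at B3LYP-D3(BJ)/def2-SVP in the gas phase. Next comes a reaction energy that comes to -20.6 kcal/mol between the reactant and the product, each at its lowest located minimum, in electronic energy at B3LYP/def2-SVP//B3LYP-D3(BJ)/def2-SVP in the gas phase. Then there is a reaction energy that comes to -22.3 kcal/mol between the reactant and the product, each at its lowest located minimum, in electronic energy at B3LYP-D3(BJ)/def2-TZVP//B3LYP-D3(BJ)/def2-SVP in the gas phase. Beside it stands a reaction energy that comes to -21.4 kcal/mol between the reactant and the product, each at its lowest located minimum, in electronic energy at PBE0-D3(BJ)/def2-TZVP//B3LYP-D3(BJ)/def2-SVP in the gas phase. The remaining value is a reaction energy that comes to -25.2 kcal/mol between the reactant and the product, each at its lowest located minimum, in electronic energy at ωB97X-D/def2-TZVP//B3LYP-D3(BJ)/def2-SVP in the gas phase.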